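Let us begin at the reactant end of the path, with the two molecules as you see them drawn. Here is the reaction as drawn: `[CH2:9]=[N+:7]=[N-:1].CC(=O)OC[C:4]1=[CH:2]CCCC1>>CC(=O)OC[C@@:4]12CCCC[C@@H:2]1[N:1]=[N:7][CH2:9]2`. The step drawn here, read from left to right, is a 1,3-dipolar cycloaddition of a diazo compound to an alkene.

Take `[CH2:9]=[N+:7]=[N-:1]`. It is a chain of three atoms, C9, N7 and N1, with a methylene end at C9, a positive formal charge on N7 and a negative formal charge on N1. Now the other partner, `CC(=O)OC[C:4]1=[CH:2]CCCC1`. You have a six-membered ring that holds the double bond C4-C2. C2 carries one hydrogen, and C4 carries a side chain: a methylene group that holds the ester group.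

Now read the right side. Two bonds form, C9-C4 and N1-C2, so the two ends of the chain close onto the two carbons of the double bond, and a new ring of five atoms appears: C4, C2, N1, N7 and C9. In the drawing, C9-N7 drops to a single bond, and C4-C2 drops to a single bond too. The six-membered ring stays, and it shares C4 and C2 with the new ring. C4 now has four carbon neighbours, and C2 has kept its hydrogen. Those are the facts you can read off the drawing; the rest is for the calculation to tell you.

First, the terms we work in. The setting, unless another is named: electronic energy, B3LYP-D3(BJ)/def2-SVP, the gas phase, with a barrier measured from the complex of the two partners. The bond orders are of Wiberg's kind, in the IAO basis.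

Now keep your eye on C9 and C4, and on N1 and C2. How far apart do they stand on the climb? The point at 24% of the stretch of the path in which the bonds change has an electronic energy at B3LYP-D3(BJ)/def2-SVP in the gas phase of 20.9 kcal/mol above the complex of the two partners, with 2.39 Å for C9-C4 (bond order 0.18), 2.40 Å for N1-C2 (0.16).

Where does the transition state lie? The transition state lies at 39% of the stretch of the path in which the bonds change. How high is it? The calculation finds a 23.5 kcal/mol barrier in electronic energy above the complex of the two partners at B3LYP-D3(BJ)/def2-SVP in the gas phase. Beside it stands a 24.7 kcal/mol barrier in electronic energy above the complex of the two partners at ωB97M-V/def2-TZVP//B3LYP-D3(BJ)/def2-SVP in the gas phase. Is that transition state early or late? Early or late is judged here by the bond orders: on average the two forming bonds have come 35% of their way at the transition state (early under 40%, late over 60%), which makes it early; the place on the way, in per cent of the stretch, is a second measure. Along the path the bonds change in one stage.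

Now look once more at C9-C4 and N1-C2, on the other side of the transition state. What lengths do you find there? The point at 96% of the stretch of the path in which the bonds change has an electronic energy at B3LYP-D3(BJ)/def2-SVP in the gas phase of 11.2 kcal/mol below the complex of the two partners, with 1.60 Å for C9-C4 (bond order 0.94), 1.69 Å for N1-C2 (0.87). Mind you, the point at 96% of that stretch is not the path's end: its energy stands 12.5 kcal/mol above the minimum at the product end of the path. For the whole step you have a reaction energy that comes to -23.7 kcal/mol in electronic energy between the minima at the two ends of the path at B3LYP-D3(BJ)/def2-SVP in the gas phase. On the same geometries the more reliable ωB97M-V/def2-TZVP gives this step a reaction energy of -32.3 kcal/mol.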